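Which bonds have to be made and broken, and between which labelled atoms? Read them off the reaction as drawn: `CC(=O)c1ccc([C:8]2=[C:6](Cl)[C:4](=O)[C:3](=[O:2])[N:1]2C)cc1>>CC(=O)c1ccc(/[C:8]([C:6](Cl)=[C:4]=O)=[N:1]\C)cc1.[C-:3]#[O+:2]`. As drawn, from left to right, this step is a loss of carbon monoxide from a pyrrole-2,3-dione to an imidoylketene. Start with the breaks: N1-C3 breaks and C3-C4 breaks. What is made between new partners? Nothing: every pair of atoms bonded on the right is already bonded on the left. What changes along the remaining bonds? N1-C8 rises to a double bond, C4-C6 rises to a double bond, C6-C8 drops to a single bond, and C3-O2 rises to a triple bond.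

Now look at the molecule on the left. You have a five-membered ring of one nitrogen and four carbons. N1 carries a methyl group and has C3 and C8 as its neighbours in the ring. C3 and C4 are adjacent carbonyl carbons, and O2 is the oxygen on C3. C6 carries a chlorine atom. C8 carries a benzene ring with an acetyl group in the para position.

And what stands on the right? You find two molecules. C3 leaves the ring with O2 as carbon monoxide, drawn with a formal negative charge on C3 and a formal positive charge on O2. The other product is an open chain with an imine at C8 and N1, and a ketene at C6 and C4, where C4 holds the oxygen. Reaction energies are differences between the separate, relaxed molecules of the two sides; the comparison is of electronic energies in the gas phase; the geometries come from B3LYP-D3(BJ)/def2-SVP and stay the same at both levels. This step's reaction energy reads 42.4 kcal/mol at B3LYP/def2-SVP and 46.5 kcal/mol at B3LYP-D3(BJ)/def2-SVP: a shift of +4.1 kcal/mol. Among the 226 steps counted for this class, the same change of level shifts the reaction energy by +3.9 kcal/mol in the median, by +3.4 kcal/mol to +4.2 kcal/mol in eight of ten; this step, one of those counted, lies inside that span. With a further step of this class in hand, add 3.9 kcal/mol to its reaction energy at B3LYP/def2-SVP to estimate the one at B3LYP-D3(BJ)/def2-SVP, with a margin of 0.5 kcal/mol (how far the span above reaches from its median); such a margin covers the move from one level to the other and says nothing of the error left at the second. Applied to this step, the rule turns 42.4 kcal/mol into 46.3 kcal/mol (plus 3.9 kcal/mol), against 46.5 kcal/mol at B3LYP-D3(BJ)/def2-SVP, a gap of 0.2 kcal/mol, inside the margin. With the geometries unchanged, a better level, ωB97M-V/def2-TZVP, gives this step a reaction energy of +36.0 kcal/mol.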